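`CC(C)(C)[C:6]([O:9][CH2:3][C:4]#[CH:8])=[CH2:5]`

A tert-butyl group sits on C6 of the reactant `CC(C)(C)[C:6]([O:9][CH2:3][C:4]#[CH:8])=[CH2:5]`. C6 also bears O9 by a single bond and the methylene end C5 by a double bond. The molecule is an enol ether. Beyond O9 comes the methylene carbon C3, then C4, and C4 is joined by a triple bond to the terminal carbon C8, which carries one hydrogen. On the other side of the arrow stands `CC(C)(C)[C:6](=[O:9])[CH2:5][CH:8]=[C:4]=[CH2:3]`.

The step drawn here, read from left to right, is a propargyl Claisen-type [3,3]-sigmatropic rearrangement to an allene.

Which atoms take part? Six of them: C5, C6, O9, C3, C4 and C8, in that order along one unbranched chain. At the saddle point these reacting atoms form a ring of six atoms. The tert-butyl group lies outside that ring, on C6. Apart from it, the chain bears only hydrogens: two each on C5 and C3, one on C8.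

Which bond is new, and which is lost? C5-C8 forms, and it joins the two ends of that chain. O9-C3 breaks, at the middle of the chain. The three-carbon unit C3, C4, C8 stays whole and changes its point of attachment: it is bound through C3 in the reactant and through C8 in the product.

What becomes of the remaining bonds along the chain? C6-O9 rises to a double bond, and C5-C6 drops to a single bond. C3-C4 rises to a double bond, and C4-C8 drops from a triple to a double bond.

What is new in the product? A ketone carbonyl at C6, which keeps its tert-butyl group, and an allene across C8, C4 and C3, with C5 now a methylene link between the two.

The geometries come from B3LYP-D3(BJ)/def2-SVP; the barriers, electronic energies in the gas phase, count from the reactant at its lowest located minimum.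

+4.2 kcal/mol: by so much this step's barrier moves from B3LYP-D3(BJ)/def2-SVP, 26.6 kcal/mol, to ωB97M-V/def2-TZVP, 30.8 kcal/mol. Over 112 steps of the class, computed alike, that change has a median of +4.7 kcal/mol; its middle eight tenths run from +4.0 kcal/mol to +6.5 kcal/mol: this step lies inside that span.

For a next step of this class computed alike: add the class's median to the barrier at B3LYP-D3(BJ)/def2-SVP and allow for 1.8 kcal/mol: so near the sum came to the barrier at ωB97M-V/def2-TZVP in eight of ten or more of these steps. On this step itself 26.6 kcal/mol with the median added gives 31.3 kcal/mol, 0.5 kcal/mol from the 30.8 kcal/mol at ωB97M-V/def2-TZVP: within that allowance.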